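We start with what is on the board: `CO[C:7](=[CH2:9])[O:8][CH2:1]/[CH:2]=[CH:6]/c1ccccc1F`. C7 carries a methoxy group, the oxygen O8 and a double bond to the methylene carbon C9. O8 leads on to C1, another methylene carbon, and C1 is joined to C2. C2 carries one hydrogen and a double bond to C6. C6 carries one hydrogen and a phenyl ring, and that ring has a fluorine on the carbon next to the point of attachment. So C9 and C6 are both carbons of a double bond, and we can count along the chain between them: C9, C7, O8, C1, C2, C6. That makes six atoms, and a link from C9 to C6 closes them into a ring.

Now the change itself, as drawn: `CO[C:7](=[CH2:9])[O:8][CH2:1]/[CH:2]=[CH:6]/c1ccccc1F>>CO[C:7]([CH2:9][C@H:6](c1ccccc1F)[CH:2]=[CH2:1])=[O:8]`. C9-C6 forms and O8-C1 breaks. C7-O8 rises to a double bond and C1-C2 rises to a double bond. C9-C7 drops to a single bond and C2-C6 drops to a single bond. On the product side we see an ester group built around C7, while C2 and C1 have become a vinyl group. C6 now carries four different groups.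

Here is the fork. Both paths make and break these same bonds from the same reactant, and in both the reacting atoms form a ring of six atoms. What tells them apart is their shape at the saddle point, where the six atoms lie roughly as in the boat form of cyclohexane on the boat path and roughly as in its chair form on the chair path. As drawn, the boat path leads to `C=C[C@H](CC(=O)OC)c1ccccc1F` and the chair path leads to `C=C[C@@H](CC(=O)OC)c1ccccc1F`, but these are mirror images, and since the reactant is achiral, each path gives both.

What would one expect from the structures alone? The forecaster reasoned that a chair would keep the two partial bonds staggered. It reasoned that a boat would lay the two fragments over one another and eclipse the forming and breaking bonds. The forecaster expected that the chair path would have the lower barrier. The forecaster thought that the aryl group on C6 would soften the penalty of the boat, and it reasoned its way to a figure for the gap.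

The level is ωB97M-V/def2-TZVP//B3LYP-D3(BJ)/def2-SVP in the gas phase, the energies are given in electronic energy and a barrier is counted from the reactant at its lowest located minimum, unless something else is named. Now the two barriers. The blind forecast that the chair path would have the lower barrier holds: the barrier in electronic energy above the reactant at its lowest located minimum at ωB97M-V/def2-TZVP//B3LYP-D3(BJ)/def2-SVP in the gas phase on the chair path, 24.4 kcal/mol, is lower than that on the boat path, 25.7 kcal/mol. The chair path is favoured over the boat path, of the paths computed. In the calculation, the barrier in electronic energy above the reactant at its lowest located minimum at ωB97M-V/def2-TZVP//B3LYP-D3(BJ)/def2-SVP in the gas phase of the boat path lies 1.3 kcal/mol above that of the chair path. Next comes the size of that gap. The blind forecast of 4.0 kcal/mol for the gap by which the chair path would lie below the other, both barriers taken in electronic energy above the reactant at its lowest located minimum at ωB97M-V/def2-TZVP//B3LYP-D3(BJ)/def2-SVP in the gas phase, came out 2.7 kcal/mol too large.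

Let us go to the saddle points and agree on the yardstick: the bond orders are of Wiberg's kind, in the IAO basis, at B3LYP-D3(BJ)/def2-SVP. The boat path comes to lengths of 2.59 Å for C9-C6 and 1.92 Å for O8-C1 at the boat transition state. At the boat transition state, C9-C6 is less advanced than O8-C1. The chair path comes to lengths of 2.52 Å for C9-C6 and 1.90 Å for O8-C1 at the chair transition state. At the chair transition state, C9-C6 is less advanced than O8-C1. Where along the path do these two structures stand? The transition state is early in both paths. Setting them side by side, the two paths are about the same in the O8-C1 distance and the mean share of their change in bond order that the two forming and breaking bonds have made, all at the transition state. For the balance between the two bonds, the synchronicity at the chair transition state, 0.63, is larger than that at the boat transition state, 0.57.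

As for the products, the reaction energy in electronic energy between the reactant and the product, each at its lowest located minimum at ωB97M-V/def2-TZVP//B3LYP-D3(BJ)/def2-SVP in the gas phase on the chair path, -33.3 kcal/mol, and that on the boat path, -33.0 kcal/mol, are about the same. The small gap between the two enantiomers can only come from the conformers computed. One more pair of barriers belongs on the board: the barrier in electronic energy above the reactant at its lowest located minimum at B3LYP-D3(BJ)/def2-SVP in the gas phase on the boat path, 20.4 kcal/mol, is higher than that on the chair path, 19.3 kcal/mol.

Does the C9-C6 distance at the transition state go along with the barrier?

In this pair the lower barrier in electronic energy above the reactant at its lowest located minimum at ωB97M-V/def2-TZVP//B3LYP-D3(BJ)/def2-SVP in the gas phase goes with the shorter C9-C6 distance at the transition state.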